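`CN(C)C(=O)[CH:4]=[N+:8]=[N-:9].C[C:6]#[C:5]c1ccoc1`

The ring in which the bonds change holds five reacting atoms at the saddle point, C4, N8, N9, C6 and C5, in the reaction `CN(C)C(=O)[CH:4]=[N+:8]=[N-:9].C[C:6]#[C:5]c1ccoc1>>CN(C)C(=O)[C@@H:4]1[N:8]=[N:9][C:6](C)=[C:5]1c1ccoc1`.

As drawn, from left to right, this step is a 1,3-dipolar cycloaddition of a diazo compound to an alkyne.

What can be read off the drawing? C4 carries one hydrogen and the dimethylamide group, and it is bonded to N8, which is bonded to the terminal N9. In the other molecule, C5 bears the furan ring and C6 the methyl group, and these two carbons share a triple bond.

Which bonds have to change on the way to the product? Two bonds form, C4-C5 and N9-C6, and they close a five-membered ring. C4-N8 drops to a single bond. C5-C6, triple in the alkyne, is drawn double in the product.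

Where do the structures come from? The saddle point and the minima on both sides were optimised at B3LYP-D3(BJ)/def2-SVP. The transition state is s-trans: the non-reacting carbonyl group on C4 has its oxygen on the side of its bond to C4 away from the double bond C4-N8. Three further levels enter as single points on these structures, taken one functional after another and one basis set after another.

How high does the saddle point stand above the two separated molecules? Energies are given in electronic energy at B3LYP-D3(BJ)/def2-SVP in the gas phase and a barrier is counted from the separated molecules, unless something else is named. The calculation finds a barrier of 15.6 kcal/mol in electronic energy above the separated molecules at B3LYP-D3(BJ)/def2-SVP in the gas phase.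

What do the single points give for that barrier? The first yields a barrier of 23.7 kcal/mol in electronic energy above the separated molecules at B3LYP/6-31G(d)//B3LYP-D3(BJ)/def2-SVP in the gas phase. The second comes out at a barrier of 15.6 kcal/mol in electronic energy above the separated molecules at PBE0-D3(BJ)/def2-SVP//B3LYP-D3(BJ)/def2-SVP in the gas phase. The third brings a barrier of 18.7 kcal/mol in electronic energy above the separated molecules at PBE0-D3(BJ)/def2-TZVP//B3LYP-D3(BJ)/def2-SVP in the gas phase.

And what separates the two ends of the step? The level of the optimisation has a -51.0 kcal/mol reaction energy in electronic energy between the separate, relaxed molecules of the two sides at B3LYP-D3(BJ)/def2-SVP in the gas phase. The first single point yields a -43.9 kcal/mol reaction energy in electronic energy between the separate, relaxed molecules of the two sides at B3LYP/6-31G(d)//B3LYP-D3(BJ)/def2-SVP in the gas phase. Next stands a -58.8 kcal/mol reaction energy in electronic energy between the separate, relaxed molecules of the two sides at PBE0-D3(BJ)/def2-SVP//B3LYP-D3(BJ)/def2-SVP in the gas phase. The third single point closes the series with a -54.1 kcal/mol reaction energy in electronic energy between the separate, relaxed molecules of the two sides at PBE0-D3(BJ)/def2-TZVP//B3LYP-D3(BJ)/def2-SVP in the gas phase.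

How large is each shift of the barrier against the level of the optimisation? The levels keep their order. For the first single point, going from B3LYP-D3(BJ)/def2-SVP to B3LYP/6-31G(d)//B3LYP-D3(BJ)/def2-SVP, in electronic energy in the gas phase, raises the barrier, counted from the separated molecules, by 8.1 kcal/mol. The second comes next: going from B3LYP-D3(BJ)/def2-SVP to PBE0-D3(BJ)/def2-SVP//B3LYP-D3(BJ)/def2-SVP, in electronic energy in the gas phase, moves the barrier, counted from the separated molecules, by 0.0 kcal/mol: the two values count as about the same. For the third, going from B3LYP-D3(BJ)/def2-SVP to PBE0-D3(BJ)/def2-TZVP//B3LYP-D3(BJ)/def2-SVP, in electronic energy in the gas phase, raises the barrier, counted from the separated molecules, by 3.1 kcal/mol.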